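`c1ccc([C:7]#[N+:6][S-:4])cc1.CO[CH:8]=[CH2:1]>>CO[C@@H:8]1[S:4][N:6]=[C:7](c2ccccc2)[CH2:1]1`

`[CH:7]#[N+:6][S-:4].CO[CH:8]=[CH2:1]>>CO[C@H:8]1[S:4][N:6]=[CH:7][CH2:1]1`

Read from left to right, both reactions drawn here are of one class: each is a 1,3-dipolar cycloaddition of a nitrile sulfide to an alkene.

The single change between the two structures is the group on C7: the phenyl member carries a phenyl ring there, the hydrogen member a hydrogen atom. In both members the first molecule is a nitrile sulfide, the three-atom chain C7, N6, S4, drawn with a triple bond from C7 to N6, a positive charge on N6 and a negative charge on S4. The second molecule is the same in both: methyl vinyl ether, an alkene whose C8 bears the methoxy group and whose C1 is the methylene end. Two bonds form, C7-C1 and S4-C8. C1-C8 drops to a single bond, and C7-N6, triple as drawn in the reactant, is double in the product. The changed group sits on C7, an atom of the new C7-C1 bond, and stays there in the product. Each product is a five-membered ring containing one sulfur atom, one nitrogen atom and three carbon atoms. The ring runs S4, N6, C7, C1, C8 and closes back to S4; the methoxy group stands on C8, and C1 is a methylene.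

Each structure is the one optimised at B3LYP-D3(BJ)/def2-SVP, whatever the level of its energy; the kind of energy and the medium stay the same throughout: electronic energy, in the gas phase; at 1.0 kcal/mol or less a gap counts as too close to call; the zero of both barriers is the separated molecules. At B3LYP/def2-SVP the barrier is 11.3 kcal/mol for the phenyl member and 7.7 kcal/mol for the hydrogen member, a gap of 3.6 kcal/mol with the hydrogen member as the lower. At B3LYP-D3(BJ)/def2-SVP the calculation gives 4.0 kcal/mol for the phenyl member and 2.6 kcal/mol for the hydrogen member: the hydrogen member has the lower barrier, by 1.4 kcal/mol. The phenyl member's barrier moves by -7.3 kcal/mol from B3LYP/def2-SVP to B3LYP-D3(BJ)/def2-SVP, the hydrogen member's by -5.1 kcal/mol: the gap (the hydrogen member's barrier less the phenyl member's) goes from -3.6 kcal/mol to -1.4 kcal/mol and so moves by 2.2 kcal/mol. Among 522 counted pairs that 364 reactions of the class form, a single barrier moves by a median of 9.3 kcal/mol, the gap of a pair by a median of 0.6 kcal/mol, signs left aside; eight of ten gaps stay within 1.8 kcal/mol; 317 of the pairs have a gap that is called at B3LYP/def2-SVP: at B3LYP-D3(BJ)/def2-SVP the order is kept in 227 of these, turned round in 8 and too close to call in 82; this pair is among those counted. Where a further pair of the class comes in, the gap at B3LYP-D3(BJ)/def2-SVP is estimated as the gap at B3LYP/def2-SVP, plus or minus 1.8 kcal/mol in eight cases of ten; the barriers themselves move at least twice as far: 9.3 kcal/mol in the median against 0.6 kcal/mol; these numbers leave aside how near either level comes to the truth. Here the gap moves by 2.2 kcal/mol, which is beyond the allowance of 1.8 kcal/mol; the hydrogen member has the lower barrier at B3LYP/def2-SVP and at B3LYP-D3(BJ)/def2-SVP alike: the order holds.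

How often such an estimate holds was counted on some computed cases of the class; for further cases it may hold less often.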